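A: The groups first, on this drawing: `CCOC(=O)[C:2]([CH2:1][O:9][CH:4]=[CH2:3])=[CH2:7]>>CCOC(=O)[C:2](=[CH2:1])[CH2:7][CH2:3][CH:4]=[O:9]`. C2 carries the ethyl ester group and two further carbons, C1 and C7. C1 is a methylene tied to O9, and C7 is a methylene end bound doubly to C2. O9 carries the vinyl unit of C4 and C3. C3 and C7 carry hydrogens and nothing else.

B: So what links the two ends?

A: The chain runs from C3 through C4, O9, C1 and C2 to C7, so it holds six atoms and its ends are C3 and C7.

B: Then what has to change?

A: C3-C7 forms and O9-C1 breaks. C4-O9 rises to a double bond, and so does C1-C2. C3-C4 drops to a single bond, and so does C2-C7. The step drawn here, read from left to right, is a Claisen-type [3,3]-sigmatropic rearrangement of an allyl vinyl or allyl aryl ether, sulfide or amine.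

B: And the shape at the saddle point?

A: The reacting atoms form a ring of six atoms, in a chair.

B: What would anyone have said from the structures alone?

A: The forecaster reasoned that the strong carbonyl would make the step downhill. It argued that the ester group on C2 would stay conjugated on both sides and would change the reaction energy little. The ester group should also stabilize the transition state slightly. One would then expect a barrier modestly under that of the bare system.

B: Now the height itself. How is it counted?

A: Unless something else is named, an energy here is an electronic energy at ωB97M-V/def2-TZVP on geometries from B3LYP-D3(BJ)/def2-SVP in the gas phase, and a barrier is counted from the reactant at its lowest located minimum. On that count the calculation arrives at a 29.7 kcal/mol barrier in electronic energy above the reactant at its lowest located minimum at ωB97M-V/def2-TZVP//B3LYP-D3(BJ)/def2-SVP in the gas phase. The blind forecast of 28.0 kcal/mol for the barrier in electronic energy above the reactant at its lowest located minimum at ωB97M-V/def2-TZVP//B3LYP-D3(BJ)/def2-SVP in the gas phase lies 1.7 kcal/mol under the calculated value and counts as a hit.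

B: From where else can the count start?

A: The minimum at the reactant end of the path is a starting point of its own, and from there the saddle point stands at a 26.4 kcal/mol barrier in electronic energy above the minimum at the reactant end of the path at ωB97M-V/def2-TZVP//B3LYP-D3(BJ)/def2-SVP in the gas phase.

B: And on the same geometries, with other methods?

A: On the geometries optimised at B3LYP-D3(BJ)/def2-SVP, the saddle point's and those of the minima on both sides, the barrier in electronic energy above the reactant at its lowest located minimum in the gas phase comes to 26.2 kcal/mol at B3LYP-D3(BJ)/def2-SVP, 29.7 kcal/mol at M06-2X/6-311+G(d,p), 30.6 kcal/mol at M06-2X/def2-TZVP, 30.5 kcal/mol at ωB97X-D/def2-TZVP and 29.7 kcal/mol at ωB97M-V/def2-TZVP.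

B: Set each against the geometry's own level.

A: Taking them in turn, going from B3LYP-D3(BJ)/def2-SVP to M06-2X/6-311+G(d,p)//B3LYP-D3(BJ)/def2-SVP, in electronic energy in the gas phase, raises the barrier, counted from the reactant at its lowest located minimum, by 3.5 kcal/mol. Next, going from B3LYP-D3(BJ)/def2-SVP to M06-2X/def2-TZVP//B3LYP-D3(BJ)/def2-SVP, in electronic energy in the gas phase, raises the barrier, counted from the reactant at its lowest located minimum, by 4.4 kcal/mol. Then, going from B3LYP-D3(BJ)/def2-SVP to ωB97X-D/def2-TZVP//B3LYP-D3(BJ)/def2-SVP, in electronic energy in the gas phase, raises the barrier, counted from the reactant at its lowest located minimum, by 4.3 kcal/mol.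

B: Where does the step lead?

A: The path ends with a -19.9 kcal/mol reaction energy in electronic energy between the minima at the two ends of the path at ωB97M-V/def2-TZVP//B3LYP-D3(BJ)/def2-SVP in the gas phase. Its geometries' own method gives a -19.5 kcal/mol reaction energy in electronic energy between the minima at the two ends of the path at B3LYP-D3(BJ)/def2-SVP in the gas phase. The two sides also have a -18.3 kcal/mol reaction energy in electronic energy between the separate, relaxed molecules of the two sides at ωB97M-V/def2-TZVP//B3LYP-D3(BJ)/def2-SVP in the gas phase. The blind forecast of -19.0 kcal/mol for the reaction energy in electronic energy between the separate, relaxed molecules of the two sides at ωB97M-V/def2-TZVP//B3LYP-D3(BJ)/def2-SVP in the gas phase lies 0.7 kcal/mol under the calculated value and counts as a hit.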